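Which groups sit on the reacting atoms can be read off the drawing: `[H]/N=N\N=[C:2]=[O:3].[H][H]>>[H]/N=N\N=[CH:2]\[OH:3]`. The class of this step gathers steps that start from two molecules, drawn from a public data set and recomputed alike, in each of which, as here, a carbon-hydrogen bond forms, a hydrogen-oxygen bond forms, a hydrogen-hydrogen bond breaks and a carbon-oxygen double bond becomes a single bond. In the steps of one class the same bonds change and the same ones share an atom; the members have at most 9 non-hydrogen atoms.

What does the first molecule bring to the step? Its C2 bears no hydrogen and no carbon group: it carries O3 through one double bond and a nitrogen through another. That nitrogen is singly bonded to a second nitrogen, the second is doubly bonded to a third, and the third ends the chain with a hydrogen. O3 is terminal and has no other partner.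

What does the second molecule bring? Molecular hydrogen has two atoms, Ha and Hb, joined by a single bond, and neither bears anything else.

Which bonds change? Ha-Hb breaks. The new C2-Hb bond gives C2 a hydrogen, the new O3-Ha bond makes O3 a hydroxy group on C2, and C2-O3 drops to a single bond.

What shape do the reacting atoms take on the way? At the saddle point C2, O3, Ha and Hb form a ring of four atoms.

The geometries come from B3LYP-D3(BJ)/def2-SVP; the barriers, electronic energies in the gas phase, count from the separated molecules. This step's barrier is 63.5 kcal/mol at B3LYP-D3(BJ)/def2-SVP and 64.1 kcal/mol at ωB97M-V/def2-TZVP: it moves by +0.6 kcal/mol. The class's own record, 44 steps computed alike: a median move of +2.1 kcal/mol, eight of ten from +0.9 kcal/mol to +3.1 kcal/mol: this step lies under the lower end of that span. To estimate the barrier at ωB97M-V/def2-TZVP of a next step computed alike, take its barrier at B3LYP-D3(BJ)/def2-SVP, add the median of the class and keep 1.2 kcal/mol as allowance; eight of ten or more of the counted steps lay inside. Left as it stands, this step's 63.5 kcal/mol at B3LYP-D3(BJ)/def2-SVP lies 0.6 kcal/mol from its barrier at ωB97M-V/def2-TZVP; adding the median gives 65.6 kcal/mol and leaves 1.5 kcal/mol: outside the allowance; here the barrier at B3LYP-D3(BJ)/def2-SVP taken as it is lies nearer than the sum. The 44 steps counted include this step.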